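`N#Cc1ccc(/[CH:3]=[CH:5]\[CH2:6][N:9]=[N+:7]=[N-:4])cc1>>N#Cc1ccc([C@H:3]([CH:5]=[CH2:6])[N:4]=[N+:7]=[N-:9])cc1`

`CC(C)(C)/[CH:3]=[CH:5]\[CH2:6][N:9]=[N+:7]=[N-:4]>>CC(C)(C)[C@H:3]([CH:5]=[CH2:6])[N:4]=[N+:7]=[N-:9]`

The two reactions drawn here belong to one class: read from left to right, each is a [3,3]-sigmatropic shift of an allylic azide (Winstein rearrangement).

One group is all that separates the two structures: the group on C3. In the 4-cyanophenyl member it is a benzene ring with a cyano group at the ring position opposite C3; in the tert-butyl member it is a carbon holding three methyl groups. The rest is the same in both. Each molecule is a three-carbon chain, C3, C5 and C6, with a double bond between C3 and C5, drawn cis. C6 is a methylene carbon, and it holds the azide through N9; the azide runs N9, N7, N4, with N4 at the free end. In the shift the new bond N4-C3 forms and N9-C6 breaks. C6-C5 rises to a double bond and C5-C3 drops to a single bond. The azide has changed its point of attachment on the chain, from C6 to C3, and N9 is now the free end. The changed group sits directly on C3, an atom of the new carbon-nitrogen bond. Each product is again an allylic azide: C3 holds a hydrogen, the azide, the changed group and a vinyl group made of C5 and C6, and it is a stereocentre, drawn as one hand.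

One set of geometries, from B3LYP-D3(BJ)/def2-SVP, serves both levels; for either member a barrier is the height above the reactant at its lowest located minimum; gaps of 1.0 kcal/mol or less are left uncalled; the kind of energy and the medium stay the same throughout: electronic energy, in the gas phase.

The 4-cyanophenyl member comes to a barrier of 26.9 kcal/mol at B3LYP-D3(BJ)/def2-SVP, the tert-butyl member to one of 24.3 kcal/mol, a gap of 2.6 kcal/mol with the tert-butyl member as the lower.

The 4-cyanophenyl member's barrier stands at 24.5 kcal/mol and the tert-butyl member's at 22.3 kcal/mol at B3LYP-D3(BJ)/def2-TZVP, a gap of 2.2 kcal/mol with the tert-butyl member as the lower.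

Set against B3LYP-D3(BJ)/def2-SVP, B3LYP-D3(BJ)/def2-TZVP moves the 4-cyanophenyl member's barrier by -2.4 kcal/mol and the tert-butyl member's by -2.0 kcal/mol; the gap, the tert-butyl member's barrier less the 4-cyanophenyl member's, goes from -2.6 kcal/mol to -2.2 kcal/mol: a move of 0.4 kcal/mol.

Taking the counted pairs of the class together, 106 pairs of 82 reactions, the same change of level moves a barrier by 2.3 kcal/mol in the median and a pair's gap by 0.4 kcal/mol, sizes without sign; eight of ten gaps move by 0.9 kcal/mol or less; counted over the 92 pairs whose gap is called at B3LYP-D3(BJ)/def2-SVP: the same order at B3LYP-D3(BJ)/def2-TZVP in 86, the other order in none, too close to call in 6; the count holds this pair too.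

Where a further pair of the class comes in, the gap at B3LYP-D3(BJ)/def2-SVP carries over to B3LYP-D3(BJ)/def2-TZVP as it is, within 0.9 kcal/mol in eight cases of ten; a single barrier is another matter: its median move, 2.3 kcal/mol, is at least twice the gap's, 0.4 kcal/mol; what is counted is how the change of level carries through a pair, not the error of either level.

The gap of this pair moves by 0.4 kcal/mol, which lies within the 0.9 kcal/mol of eight in ten; the pair's order holds: the tert-butyl member has the lower barrier at B3LYP-D3(BJ)/def2-SVP and at B3LYP-D3(BJ)/def2-TZVP.

How often such an estimate holds was counted on some computed cases of the class; for further cases it may hold less often.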